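Look at the two structures and ask what a forecaster would think at first sight. The forecaster thought of a ring closure in which both new bonds are made at one saddle point. To fix the names: partner A is `[CH2:8]=[N+:5](C)[N-:2]C(=O)OC`, which bears N2, N5 and C8, and partner B is `[CH2:6]=[CH:4]CC#N`, which bears C4 and C6. The drawn structures tell you what must happen. C8-C6 forms, N2-C4 forms, and the product `COC(=O)N1[C@H](CC#N)CCN1C` holds a five-membered ring that contains both nitrogen atoms.

How did the reasoning go on from there? The forecaster reasoned that C8 would be the electrophilic end of its molecule. It reasoned that N2 carries the negative charge but should be a damped nucleophile, since the neighbouring ester group would draw on that charge. On the alkene, the forecaster judged that the unsubstituted end C6 should be the readier nucleophile, and that the cyanomethyl group on C4 should pull only weakly through its saturated carbon. From this the forecaster expected the carbon-carbon contact to be the tighter of the two at the saddle point, and the nitrogen-carbon contact was expected to stay wider. For the height of the climb, the forecaster argued that the alkene would be essentially unactivated and that both molecules should give up considerable entropy on closing the ring. As to the position, the forecaster pictured a saddle point roughly midway along the path.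

Now to the calculation, and geometry comes before energy. The transition state is the exo one, and the path has a single stage. What separates the two carbon atoms there? The optimised structure has a C8-C6 distance of 2.24 Å at the transition state. On this contact, the forecast of 2.18 Å for C8-C6 came out 0.06 Å too short, which counts as a hit. And the nitrogen end? Here you find an N2-C4 distance of 2.26 Å. The forecast of 2.40 Å for N2-C4 came out 0.14 Å too long, which counts as a hit. For scale, the finished ring shows a C8-C6 distance of 1.54 Å at the product end of the path and an N2-C4 distance of 1.47 Å.

How far have the bonds come at that point? One convention is needed for this: the charges are IAO charges and the bond orders are of Wiberg's kind, in the IAO basis, at B3LYP-D3(BJ)/def2-SVP. With it, C8-C6 has covered 35% of the way to its product bond order at the transition state, and N2-C4 has covered 28% of the way to its product bond order. In the computed bond orders, the two forming bonds have made 31% of their change in bond order on average. Where along the path does that place the saddle point? The position: the blind forecast that the transition state would be central does not hold: this is an early transition state.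

That leaves the energy, and you need the convention again: energies are given in free energy (low modes after Grimme, 1 atm) at ωB97M-V/def2-TZVP//B3LYP-D3(BJ)/def2-SVP in the gas phase, unless something else is named, and a barrier is counted from the complex of the two partners. How high is the climb? The exo saddle point comes with a 14.2 kcal/mol barrier in free energy (low modes after Grimme, 1 atm) above the complex of the two partners at ωB97M-V/def2-TZVP//B3LYP-D3(BJ)/def2-SVP in the gas phase. Set against that number, the blind forecast of 22.0 kcal/mol for the barrier in free energy (low modes after Grimme, 1 atm) above the complex of the two partners at ωB97M-V/def2-TZVP//B3LYP-D3(BJ)/def2-SVP in the gas phase came out 7.8 kcal/mol too high.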